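`O=C(C(F)(F)F)[C@:8]12O[C@H:9]([CH:5]=[CH:7]1)[C:2](C(F)(F)F)=[C:3]2C(F)(F)F`

Take the labels in hand: which bonds between C2, C3, C5, C7, C8 and C9 have to be made, and which have to be broken? You can answer from the reaction as drawn: `O=C(C(F)(F)F)[C@:8]12O[C@H:9]([CH:5]=[CH:7]1)[C:2](C(F)(F)F)=[C:3]2C(F)(F)F>>O=C(C(F)(F)F)[c:8]1o[cH:9][c:2](C(F)(F)F)[c:3]1C(F)(F)F.[CH:7]#[CH:5]`. As drawn, from left to right, this step is a retro-Diels-Alder loss of an alkyne from a 7-oxanorbornadiene to a furan.

Start with the reactant. You have a bicycle of seven ring atoms: a six-membered carbon ring of C8, C7, C5, C9, C2 and C3, with one oxygen bridging C8 and C9. What sits at those two bridgeheads? C8 carries the trifluoroacetyl group, its ketone carbon bound straight to the ring, and C9 carries a hydrogen. The six-membered ring holds two double bonds. C5-C7 is one of them, and each of its carbons bears a hydrogen. C3-C2 is the other, and each of its carbons bears a trifluoromethyl group.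

So what has to break? C8-C7 and C9-C5, two carbon-carbon single bonds, in the same step. These are the two bonds that tie the C5 and C7 pair to the rest of the bicycle. And what has to be made? No new link between atoms appears: every pair of atoms bonded in the products is already bonded in the reactant. The change lies in the bond orders. C5-C7 rises to a triple bond, and that pair departs as acetylene, with one hydrogen on each carbon. In the remaining ring, C8-C3 and C2-C9 each rise to a double bond, and C3-C2 drops to a single bond. What is new there is the five-membered furan ring of the oxygen, C8, C3, C2 and C9, which bears the trifluoroacetyl group on C8, a hydrogen on C9, and trifluoromethyl groups on C2 and C3.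

Counted from the reactant at its lowest located minimum: electronic energies, gas phase, geometries from B3LYP-D3(BJ)/def2-SVP throughout. This step's barrier reads 34.9 kcal/mol at M06-2X/def2-TZVP and 39.3 kcal/mol at ωB97M-V/def2-TZVP, a move by +4.4 kcal/mol. Eight of ten of the 193 steps of its class computed alike show a move between +3.3 kcal/mol and +4.4 kcal/mol, with a median of +3.8 kcal/mol: this step lies at the upper edge of that span. The barrier at M06-2X/def2-TZVP with the class's median added came within 0.6 kcal/mol of the barrier at ωB97M-V/def2-TZVP in eight of ten or more of these steps: allow for as much on a next step of the class. For this step too the sum came within the allowance: 38.7 kcal/mol, 0.6 kcal/mol from its barrier at ωB97M-V/def2-TZVP; taken as it is, the barrier at M06-2X/def2-TZVP misses that at ωB97M-V/def2-TZVP by 4.4 kcal/mol; this step is itself among the 193 steps counted.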